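Look at the drawing and ask which groups sit on the reacting atoms: `COC(=O)C[c:1]1[n:9][n:6][cH:11][n:8][n:2]1.[CH:7]#[CH:4]>>COC(=O)C[C@@:1]12[N:9]=[N:6][C@@H:11]([N:8]=[N:2]1)[CH:4]=[CH:7]2`. The step drawn here, read from left to right, is a Diels-Alder reaction of an azine with an alkyne. What does C1 carry? A methylene group joined to a methyl ester group, the one substituent of the azine `COC(=O)C[c:1]1[n:9][n:6][cH:11][n:8][n:2]1`. And C11? One hydrogen. The azine is a ring of six atoms with C1 and C11 as its two carbons, linked on one side through N2 and N8 and on the other through N9 and N6. The other molecule, `[CH:7]#[CH:4]`, is an alkyne with one hydrogen on each of C7 and C4. Which bonds form? Two: C1-C7 and C11-C4. What happens to the alkyne's triple bond? C7-C4 becomes a double bond. In the ring of the azine, C1-N2, C1-N9, N8-C11 and N6-C11 each drops to a single bond, while N2-N8 and N9-N6 each rises to a double bond. The product, `COC(=O)C[C@:1]12[CH:7]=[CH:4][C@H:11]([N:8]=[N:2]1)[N:6]=[N:9]2`, has C1 and C11 as bridgeheads with three bridges of two atoms between them, each bridge a double bond. A solvent model enters by single points alone, on the geometries optimised in the gas phase; the barriers told here are electronic energies, all at B3LYP-D3(BJ)/def2-SVP; as its zero a barrier has the separated molecules. This step's barrier stands at 12.9 kcal/mol in a conductor-like polarizable continuum model of acetonitrile and at 14.0 kcal/mol in the SMD (solvation model based on density) continuum model of acetonitrile, and the shift is +1.1 kcal/mol. Looking at all 57 counted steps of this class, the shifts centre on a median of +2.0 kcal/mol, with eight of ten inside +1.4 kcal/mol to +2.5 kcal/mol; this step, itself counted, lies below that span. Should a further step of the class come up, the class's rule gives that step's barrier in the SMD model of acetonitrile as the one in the conductor-like model of acetonitrile plus 2.0 kcal/mol; the margin on that is 0.6 kcal/mol, the span's greatest distance from the median; the margin takes up the spread of the shift: how near a continuum model comes to a real solvent is another matter. For the step at hand, 12.9 kcal/mol plus 2.0 kcal/mol gives 14.9 kcal/mol; computed in the SMD model of acetonitrile, the barrier is 14.0 kcal/mol, so that 0.9 kcal/mol lies between the two, outside the margin; the barrier in the conductor-like model of acetonitrile, left as it is, lies 1.1 kcal/mol from the value computed in the SMD model of acetonitrile.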